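The opening thought on seeing `COC(OC)c1cc[c:5](-[c:6]2[n:4][o:1][c:8](=O)[o:9]2)o1>>COC(OC)c1cc[c:5]([N:4]=[C:6]=[O:9])o1.O=[C:8]=[O:1]` would be of the weak nitrogen-oxygen bond as the trigger of the whole change. The step drawn here, read from left to right, is a loss of carbon dioxide from a dioxazolone to an isocyanate (the Lossen type). The five-membered ring on the left runs C6, N4, O1, C8, O9; C8 carries a carbonyl oxygen, and C6 carries the furan through C5. A dimethoxymethyl group stands on the other carbon next to the furan oxygen. Four bonds are drawn to change: N4-O1, C8-O9 and C5-C6 break, and C5-N4 forms. Carbon dioxide leaves with C8 and O1, while N4, C6 and O9 remain on the furan as the isocyanate.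

The forecaster reasoned that C5 would shift from C6 to N4 as the trigger bond let go. The forecaster pictured the furan group bridging C6 and N4 during that shift. To the forecaster, an electron-rich furan should favour the migration by stabilising the electron-poor nitrogen. The forecaster argued that the departure of carbon dioxide would supply the pull. The forecaster judged that this ring would open only with real heating, and it judged that the donating furan and the release of carbon dioxide should hold the barrier slightly down. At the transition state the forecaster expected N4-O1 to be well stretched, and it expected C5-C6 to be only beginning to lengthen. The forecaster concluded that a trigger bond far advanced and a migration in its opening phase would put the transition state in the middle of the path.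

The optimised reactant has an N4-O1 distance of 1.41 Å at the reactant end of the path, a C8-O9 distance of 1.38 Å and a C5-C6 distance of 1.44 Å. For the bond that ties the furan to the ring, the optimised saddle point shows a C5-C6 distance of 1.49 Å at the transition state. The forecast of 1.65 Å for C5-C6 is 0.16 Å longer than the calculated value. The nitrogen-oxygen bond of the ring comes next, with an N4-O1 distance of 1.94 Å. The forecast of 1.90 Å for N4-O1 is 0.04 Å shorter than the calculated value and counts as a hit. The two remaining contacts appear as a C8-O9 distance of 2.00 Å and a C5-N4 distance of 2.08 Å. The isocyanate `COC(OC)c1cc[c:5]([N:4]=[C:6]=[O:9])o1` ends with a C5-N4 distance of 1.36 Å at the product end of the path.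

Bond orders give a second measure of the same structure. Charges are IAO charges and bond orders are Wiberg bond orders in the IAO basis, at B3LYP-D3(BJ)/def2-SVP. The bonds at C5 carry a C5-N4 bond order of 0.22 at the transition state and a C5-C6 bond order of 0.89. Within the ring, the bond order of C8-O9 at the transition state, 0.27, is smaller than that of N4-O1, 0.35. C6-O9 rises to a double bond in the isocyanate, and O1-C8 rises to a double bond in carbon dioxide. These two bonds appear with a C6-O9 bond order of 1.45 at the transition state and an O1-C8 bond order of 1.63. On the ring oxygen O1 the calculation sets a charge of -0.21 e on O1 at the reactant end of the path beside a charge of -0.32 e on O1 at the transition state. For O9 the pair is a charge of -0.29 e on O9 at the reactant end of the path and a charge of -0.44 e on O9 at the transition state.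

How far has each bond come? C5-N4 has made 18% of its change in bond order, and C5-C6 has made 18% of its change in bond order. N4-O1 has made 65% of its change in bond order, and C8-O9 has made 72% of its change in bond order. On average the four forming and breaking bonds stand at 43% of their change in bond order, with a synchronicity of 0.61 at the transition state. The blind forecast that the transition state would be central holds: the saddle point is central. The path has a single stage. As for the sequence, along the path C5-C6 lags behind N4-O1, and along the path C5-N4 lags behind C8-O9.

The energy of the step remains. The level is ωB97M-V/def2-TZVP//B3LYP-D3(BJ)/def2-SVP in the gas phase, the energies are given in enthalpy and a barrier is counted from the minimum at the reactant end of the path, unless something else is named. Between the two ends of the path the calculation gives a -46.6 kcal/mol reaction energy at ωB97M-V/def2-TZVP//B3LYP-D3(BJ)/def2-SVP in the gas phase, in enthalpy, between the minima at the two ends of the path. On the question of the medium, the barrier, counted from the reactant at its lowest located minimum, moves by 0.8 kcal/mol on the way from the gas phase into the SMD (solvation model based on density) continuum model of acetonitrile, at B3LYP-D3(BJ)/def2-SVP, in electronic energy: the two values count as about the same. With toluene as the continuum, the barrier, counted from the reactant at its lowest located minimum, moves by 0.4 kcal/mol on the way from the gas phase into the SMD (solvation model based on density) continuum model of toluene, at B3LYP-D3(BJ)/def2-SVP, in electronic energy: the two values count as about the same. For the height of the saddle point itself, the barrier in enthalpy above the minimum at the reactant end of the path in the gas phase, always with the saddle point and the minima on both sides as optimised at B3LYP-D3(BJ)/def2-SVP, comes to 37.0 kcal/mol at B3LYP-D3(BJ)/def2-SVP, 35.9 kcal/mol at B3LYP/6-31G(d), 33.1 kcal/mol at B3LYP-D3(BJ)/def2-TZVP, 43.9 kcal/mol at PBE0-D3(BJ)/def2-SVP and 40.5 kcal/mol at ωB97M-V/def2-TZVP. The blind forecast of 32.0 kcal/mol for the barrier in enthalpy above the minimum at the reactant end of the path at ωB97M-V/def2-TZVP//B3LYP-D3(BJ)/def2-SVP in the gas phase lies 8.5 kcal/mol under the calculated value.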